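`C[N:9]1[CH2:3][C@@:1](C)(c2cccc([N+](=O)[O-])c2)[C:5]1=O`

A: The bonds at stake are C1-C5 and C3-N9, and both break on the way through `C[N:9]1[CH2:3][C@@:1](C)(c2cccc([N+](=O)[O-])c2)[C:5]1=O>>C[N:9]=[C:5]=O.C[C:1](c1cccc([N+](=O)[O-])c1)=[CH2:3]`. The drawn reactant holds a four-membered ring with a carbonyl group in it. C1 carries a methyl group and the nitrophenyl group, C3 is a methylene, and N9 carries a methyl group.

B: And the bonds that remain?

A: C1-C3 rises to a double bond in the alkene, and N9-C5 rises to a double bond in the isocyanate.

B: One ring, then, and two molecules at the end. What do we call the step?

A: The step drawn here, read from left to right, is a [2+2] cycloreversion of a beta-lactam to an alkene and an isocyanate.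

B: How high is its saddle point? And which number deserves the name barrier, once the kind of energy and the starting point can both vary?

A: Take the convention for the numbers: the level is ωB97M-V/def2-TZVP//B3LYP-D3(BJ)/def2-SVP in the gas phase, the energies are given in electronic energy and a barrier is counted from the reactant at its lowest located minimum, unless something else is named. On that footing the calculation has a barrier of 59.8 kcal/mol at ωB97M-V/def2-TZVP//B3LYP-D3(BJ)/def2-SVP in the gas phase, in electronic energy, above the reactant at its lowest located minimum.

B: Go through the kinds of energy one at a time. Zero-point energy?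

A: With it the saddle point stands at a barrier of 56.7 kcal/mol at ωB97M-V/def2-TZVP//B3LYP-D3(BJ)/def2-SVP in the gas phase, in electronic energy with zero-point energy, above the reactant at its lowest located minimum.

B: Enthalpy?

A: Here the step has a barrier of 57.1 kcal/mol at ωB97M-V/def2-TZVP//B3LYP-D3(BJ)/def2-SVP in the gas phase, in enthalpy, above the reactant at its lowest located minimum.

B: And free energy?

A: The harmonic treatment brings a barrier of 55.6 kcal/mol at ωB97M-V/def2-TZVP//B3LYP-D3(BJ)/def2-SVP in the gas phase, in free energy (harmonic, 1 atm), above the reactant at its lowest located minimum.

B: What happens when the low modes are handled differently?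

A: That treatment yields a barrier of 56.3 kcal/mol at ωB97M-V/def2-TZVP//B3LYP-D3(BJ)/def2-SVP in the gas phase, in free energy (low modes after Grimme, 1 atm), above the reactant at its lowest located minimum.

B: What is a standard state, strictly?

A: It is the reference concentration to which a free energy is referred, a fixed pressure for a gas and a fixed molarity for a dissolved species.

B: Change it, then, for each treatment.

A: The harmonic figure becomes a barrier of 55.6 kcal/mol at ωB97M-V/def2-TZVP//B3LYP-D3(BJ)/def2-SVP in the gas phase, in free energy (harmonic, 1 M), above the reactant at its lowest located minimum. The Grimme figure becomes a barrier of 56.3 kcal/mol at ωB97M-V/def2-TZVP//B3LYP-D3(BJ)/def2-SVP in the gas phase, in free energy (low modes after Grimme, 1 M), above the reactant at its lowest located minimum.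

B: Now the starting point. The path begins at a minimum of its own, so where does the count stand from there?

A: From that end the calculation places a barrier of 58.2 kcal/mol at ωB97M-V/def2-TZVP//B3LYP-D3(BJ)/def2-SVP in the gas phase, in electronic energy, above the minimum at the reactant end of the path.

B: Where does the step lead?

A: The path closes with a reaction energy of 10.6 kcal/mol at ωB97M-V/def2-TZVP//B3LYP-D3(BJ)/def2-SVP in the gas phase, in electronic energy, between the minima at the two ends of the path.

B: The geometry calculation carries a reaction energy of 6.8 kcal/mol at B3LYP-D3(BJ)/def2-SVP in the gas phase, in electronic energy, between the minima at the two ends of the path.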